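`C[C:8](/[C:4](N)=[CH:9]\N)=[C:3](/C)N`

Student: If I swap the amino group on C4 for a hydroxy group, what does that do to the barrier of this ring closure?

Tutor: Let us read the structures before anything else. The amino member is `C[C:8](/[C:4](N)=[CH:9]\N)=[C:3](/C)N`, and the hydroxy member is `C[C:8](/[C:4](O)=[CH:9]\N)=[C:3](/C)N`. In both, four carbon atoms make up the reacting chain, with C3 and C9 at its two tips and C8 and C4 inside. C3 carries an amino group and a methyl group, C9 carries an amino group and a hydrogen, and C8 carries a methyl group. The new bond C3-C9 forms and closes a ring of four atoms, as in `C[C:8]1=[C:4](N)[CH:9](N)[C:3]1(C)N`. C4-C9 drops to a single bond, C8-C3 drops to a single bond, and C4-C8 rises to a double bond. The varied group stands on C4, an atom that takes no part in the new bond itself but is the direct neighbour of C9.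

A forecaster who saw only the structures reasoned that the amino group on C4 would push more electron density into the open chain than the hydroxy group would. It reasoned that this would stabilise the open reactant beyond what the transition state keeps, and that it would also load C9 with density. The forecaster thought that bringing such a C9 up to the amino-bearing C3 would cost extra repulsion. The hydroxy member was therefore expected to have the lower barrier.

Now we need energies, and a convention for them: unless something else is named, an energy here is an electronic energy at B3LYP-D3/TZVP in the gas phase, and a barrier is counted from the reactant as the data set optimised it on its own. The energies are the RGD1 data set's own, at B3LYP-D3/TZVP; the set assigned each saddle point to its reaction with a trained classifier and reports no path followed from any of them at a DFT level; bond orders and charges are ours, at B3LYP-D3(BJ)/def2-SVP on the data set's geometries. On the two barriers: the barrier in electronic energy at B3LYP-D3/TZVP in the gas phase (above the reactant as the data set optimised it on its own) of the hydroxy member and that of the amino member lie 0.0 kcal/mol apart, which counts as about the same. On the ranking of the two members: the blind forecast that the hydroxy member would have the lower barrier does not hold: the barrier in electronic energy at B3LYP-D3/TZVP in the gas phase (above the reactant as the data set optimised it on its own) for the amino member, 38.7 kcal/mol, and that for the hydroxy member, 38.7 kcal/mol, are about the same.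

Next we set the two saddle points side by side. A word on the quantities: the charges are IAO charges and the bond orders are of Wiberg's kind, in the IAO basis, at B3LYP-D3(BJ)/def2-SVP on the data set's geometries. The forecaster's argument turned on C9, the atom next to the varied group. There the calculation gives a charge of -0.13 e on C9 at the transition state of the amino member and a charge of -0.11 e on C9 at the transition state of the hydroxy member. For the new bond and its other atom, the calculation finds that the two members are about the same in the C3-C9 distance and the charge on C3, all at the transition state. On where the saddle point lies between the two sides, the transition state is central in both members. What remains is the product side of the step, where the calculation finds that the reaction energy in electronic energy at B3LYP-D3/TZVP in the gas phase (between the molecules of the two sides, each as the data set optimised it on its own) for the amino member, 8.4 kcal/mol, and that for the hydroxy member, 8.7 kcal/mol, are about the same.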